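Look at what sits on the reacting atoms in `CC(C)[C:3]#[N+:2][O-:1].C[C:8](C)=[CH2:4]>>CC(C)[C:3]1=[N:2][O:1][CH2:4][C:8]1(C)C`. An isopropyl group is attached to C3, which is bonded to N2, and N2 in turn carries the terminal O1. Two methyl groups are attached to C8, and C4, its neighbour in the double bond, is a bare methylene end.

As drawn, from left to right, this step is a 1,3-dipolar cycloaddition of a nitrile oxide to an alkene.

Partner A is `CC(C)[C:3]#[N+:2][O-:1]`, which bears O1, N2 and C3, and partner B is `[CH2:4]=[C:8](C)C`, which bears C4 and C8.

By bond order is meant the Wiberg bond order in the IAO basis, at B3LYP-D3(BJ)/def2-SVP. With that measure at hand, which bonds have to change? C3-C8 forms and O1-C4 forms, and these two new bonds close a ring of five atoms. C8-C4 drops to a single bond. C3-N2, drawn as a triple bond, ends as a double bond in the product. N2-O1 is drawn single on both sides.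

What would one look for from the structures alone? The forecaster reasoned that C3-C8 joins two substituted centres, and it expected that bond to stay long and underdeveloped at the transition state. It judged that O1-C4 would join the small oxygen end to an unsubstituted methylene, and it expected that bond to be comparatively advanced. The forecaster concluded that O1-C4 would be the shorter of the two bonds and further along than C3-C8. The forecaster assumed that the linear dipole would cost little distortion. It expected the isopropyl group on C3 and the two methyl groups on C8 to add a penalty to the barrier.

What kind of path leads from the partners to the ring? The path runs in one stage, and the saddle point carries a single imaginary frequency of 422i cm-1.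

How long are the two new contacts there? The optimised structure has 2.21 Å for C3-C8 and 2.27 Å for O1-C4 at the transition state. The forecast that O1-C4 would be the shorter of the two does not hold. The finished ring has C3-C8 at 1.53 Å at the product end of the path and O1-C4 at 1.43 Å. The blind forecast of 2.35 Å for C3-C8 at the transition state is 0.14 Å longer than the calculated value and counts as a hit. At the oxygen end, the forecast of 2.10 Å for O1-C4 is 0.17 Å shorter than the calculated value.

How far has each bond come at that point? The bond order of C3-C8 at the transition state, 0.30, and that of O1-C4, 0.26, are about the same. The blind forecast that O1-C4 would be further along than C3-C8 at the transition state stays open: the calculation does not settle it. The three remaining bonds of the ring appear in the same structure as C3-N2 with a bond order of 2.10 at the transition state, C8-C4 with a bond order of 1.59 and N2-O1 with a bond order of 1.39. Where on the path does this place the structure? On average the two forming bonds stand at 29% of their change in bond order, and the saddle point is early.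

Which way do electrons pass between the partners? The frontier orbitals offer a look at this: the gap from the HOMO of partner A to the LUMO of partner B at B3LYP-D3(BJ)/def2-SVP, 7.3 eV, and the gap from the HOMO of partner B to the LUMO of partner A at B3LYP-D3(BJ)/def2-SVP, 7.3 eV, are about the same.

How high is the climb? What follows is electronic energy at ωB97M-V/def2-TZVP on geometries from B3LYP-D3(BJ)/def2-SVP in the gas phase wherever nothing else is named, with each barrier counted from the complex of the two partners. The step faces a barrier in electronic energy above the complex of the two partners at ωB97M-V/def2-TZVP//B3LYP-D3(BJ)/def2-SVP in the gas phase that comes to 22.1 kcal/mol. The blind forecast of 14.0 kcal/mol for the barrier in electronic energy above the complex of the two partners at ωB97M-V/def2-TZVP//B3LYP-D3(BJ)/def2-SVP in the gas phase lies 8.1 kcal/mol under the calculated value.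

What does it cost to bend each partner into its shape at the saddle point? The electronic distortion energy of partner A at B3LYP-D3(BJ)/def2-SVP in the gas phase, 20.3 kcal/mol, is larger than that of partner B, 7.4 kcal/mol. At this level, the dipole costs more to distort than the forecaster assumed. Set against this cost, the calculation has an electronic interaction energy of -14.8 kcal/mol between the two distorted partners at the transition state at B3LYP-D3(BJ)/def2-SVP in the gas phase.

Where does the step end, once the ring has closed? The path finishes with a reaction energy in electronic energy between the minima at the two ends of the path at ωB97M-V/def2-TZVP//B3LYP-D3(BJ)/def2-SVP in the gas phase that comes to -41.2 kcal/mol.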